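`CN(C)C(=O)[CH:8]=[N+:5]=[N-:6].FC(F)(F)[C:3]#[CH:9]>>CN(C)C(=O)[C@@H:8]1[N:5]=[N:6][C:3](C(F)(F)F)=[CH:9]1`

`c1ccc([CH:8]=[N+:5]=[N-:6])cc1.FC(F)(F)[C:3]#[CH:9]>>FC(F)(F)[C:3]1=[CH:9][C@@H:8](c2ccccc2)[N:5]=[N:6]1`

As drawn, from left to right, either reaction is a 1,3-dipolar cycloaddition of a diazo compound to an alkyne.

The dimethylcarbamoyl member and the phenyl member share the same alkyne: C3 and C9 are joined by a triple bond, C3 carries a trifluoromethyl group, and C9 carries a hydrogen. They also share the same diazo unit. C8 carries one hydrogen and is double-bonded to N5, and N5 is double-bonded to the end nitrogen, N6. As drawn, N5 has a positive formal charge and N6 a negative one.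

The bond changes are the same in the two reactions. Two bonds form: C8-C9 joins the diazo carbon to the hydrogen-bearing alkyne carbon, and N6-C3 joins the end nitrogen to the alkyne carbon that bears the trifluoromethyl group. C8-N5 drops to a single bond, and C9-C3 drops to a double bond. No pair of atoms joined at the start comes apart.

The one group that is changed sits on C8, an atom that gains a bond. In the dimethylcarbamoyl member, C8 is bonded to a carbonyl carbon that also carries a dimethylamino nitrogen. In the phenyl member, C8 is bonded to a carbon of a benzene ring.

Each product has a ring of five atoms, in the order C8, N5, N6, C3, C9, with double bonds drawn between N5 and N6 and between C3 and C9. C8 is the ring's saturated carbon, and it keeps its hydrogen and the changed group.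

A gap is called only where it is larger than 1.0 kcal/mol; a barrier means, for both members, the height above the separated molecules; the energies at both levels rest on the geometries optimised at B3LYP-D3(BJ)/def2-SVP; the kind of energy and the medium stay the same throughout: electronic energy, in the gas phase.

For the dimethylcarbamoyl member the barrier at B3LYP/def2-SVP is 17.9 kcal/mol, for the phenyl member it is 14.5 kcal/mol; between the two lies a gap of 3.4 kcal/mol, the phenyl member being the lower.

The dimethylcarbamoyl member's barrier stands at 11.2 kcal/mol and the phenyl member's at 8.4 kcal/mol at B3LYP-D3(BJ)/def2-SVP, a gap of 2.8 kcal/mol with the phenyl member as the lower.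

From B3LYP/def2-SVP to B3LYP-D3(BJ)/def2-SVP the dimethylcarbamoyl member's barrier moves by -6.7 kcal/mol and the phenyl member's by -6.1 kcal/mol: the gap (the phenyl member's barrier less the dimethylcarbamoyl member's) goes from -3.4 kcal/mol to -2.8 kcal/mol and so moves by 0.6 kcal/mol.

Over 327 counted pairs, made of 313 reactions of this class, a gap moves by 0.7 kcal/mol in the median where a barrier moves by 6.9 kcal/mol (sizes alone), and by 1.8 kcal/mol or less in eight pairs of ten; counted over the 238 pairs whose gap is called at B3LYP/def2-SVP: the same order at B3LYP-D3(BJ)/def2-SVP in 184, the other order in 11, too close to call in 43; the count holds this pair too.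

As for a further pair of this class, the estimate of the gap at B3LYP-D3(BJ)/def2-SVP is the gap at B3LYP/def2-SVP, to within 1.8 kcal/mol in eight cases of ten; the barriers themselves move at least twice as far: 6.9 kcal/mol in the median against 0.7 kcal/mol; these numbers leave aside how near either level comes to the truth.

The gap of this pair moves by 0.6 kcal/mol, which lies within the 1.8 kcal/mol of eight in ten; the order of the two holds, with the phenyl member the lower at B3LYP/def2-SVP as at B3LYP-D3(BJ)/def2-SVP.

How often such an estimate holds was counted on some computed cases of the class; for further cases it may hold less often.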